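`C/[N:2]=[N+:8](\C)[N-:7]C(=O)C(F)(F)F.C[CH:3]=[CH2:5]>>C[N:2]1[N:8](C)[N:7](C(=O)C(F)(F)F)[C@@H:3](C)[CH2:5]1`

`C/[N:2]=[N+:8](\C)[N-:7]C(=O)C(F)(F)F.COC(=O)O[CH:3]=[CH2:5]>>COC(=O)O[C@@H:3]1[N:7](C(=O)C(F)(F)F)[N:8](C)[N:2](C)[CH2:5]1`

The pair shown is made of two reactions of a single class: from left to right as drawn, a 1,3-dipolar cycloaddition of an azimine to an alkene each time.

Both the methyl member and the methoxycarbonyloxy member start from the same azimine, a chain of three nitrogens. N2 carries a methyl group and is double-bonded to N8, which carries another methyl group and the formal positive charge. N8 is joined to N7, which holds the formal negative charge and the trifluoroacetyl group. The partner on the left-hand side is in each case a terminal alkene, with C3 double-bonded to the methylene end C5. On the right-hand side of each reaction stands one molecule, a saturated five-membered ring running N2, N8, N7, C3, C5 and back to N2, with no formal charges. It has two bonds that the left-hand side lacks: N2-C5 forms at one end of the nitrogen chain and N7-C3 at the other. N2-N8 drops to a single bond, and so does C5-C3. The one group that is changed sits directly on C3, an atom whose bonds change: the methyl member has a methyl group there, and the methoxycarbonyloxy member has a methoxycarbonyloxy group, bound to C3 through an oxygen. On the left-hand side C3 is the substituted alkene carbon; on the right-hand side it is the ring carbon bonded to N7 and C5.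

Reactants and products keep their gas-phase structures, and the solvent model is applied to these in a single-point calculation; the four reaction energies are electronic energies, computed at B3LYP-D3(BJ)/def2-SVP; both reaction energies are defined alike: the difference between the separate, relaxed molecules of the two sides, with the left-hand side subtracted; two reaction energies within 1.0 kcal/mol of each other are too close to call; otherwise the more negative one is named as the lower.

In the gas phase, -49.9 kcal/mol is computed as the reaction energy of the methyl member, -46.9 kcal/mol as that of the methoxycarbonyloxy member: a difference of 3.0 kcal/mol, and the methyl member lies lower.

The reaction energies in a conductor-like polarizable continuum model of toluene are -46.2 kcal/mol (the methyl member) and -43.1 kcal/mol (the methoxycarbonyloxy member); the two differ by 3.1 kcal/mol, with the methyl member the lower.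

The methoxycarbonyloxy member's reaction energy less the methyl member's equals the energy of an exchange on paper, in which the methoxycarbonyloxy member's reaction runs forwards and the methyl member's backwards.

The step from the gas phase to the conductor-like model of toluene changes the reaction energy of the methyl member by +3.7 kcal/mol and that of the methoxycarbonyloxy member by +3.8 kcal/mol; that takes the difference from +3.0 kcal/mol to +3.1 kcal/mol: a change of 0.1 kcal/mol.

For 289 pairs from 214 reactions of the class, the median shift of a reaction energy is 3.3 kcal/mol in size, the median change of a difference 0.5 kcal/mol; eight in ten differences change by 0.9 kcal/mol or less; a lower member can be named in the gas phase in 224 pairs: in the conductor-like model of toluene the same member is lower in 207, the other in none, and the call is too close in 17; that count includes this pair.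

In the case of one more pair from this class, estimate the difference in the conductor-like model of toluene by the one in the gas phase; eight times out of ten the two lie within 0.9 kcal/mol; in 207 of the 224 ranked pairs the lower member stays the same; single reaction energies are shifted at least twice as much, 3.3 kcal/mol against 0.5 kcal/mol in the median; whether the continuum model is right in itself, these counts do not say.

Carried over unchanged, this pair's difference would be off by 0.1 kcal/mol, within the 0.9 kcal/mol allowed; the ranking is the same both times: the methyl member lies lower in the gas phase and in the conductor-like model of toluene.

How often such an estimate holds was counted on some computed cases of the class; for further cases it may hold less often.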